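Notes to self on `C=[C:7](C)[N:9](C)[CH2:8][NH2:2]>>C[N:9]=[CH2:8].C=[C:7](C)[NH2:2]`. Start with what sits where in `C=[C:7](C)[N:9](C)[CH2:8][NH2:2]`. C7 is the inner carbon of an isopropenyl group: it carries a methyl group, a double bond to a terminal methylene, and a single bond to N9. N9 is a tertiary amine nitrogen with three carbon neighbours, namely C7, a methyl group and the methylene C8. C8 links the two nitrogens, N9 on one side and the primary amino nitrogen N2 on the other. N2 keeps both of its hydrogens on the product side as well, so no hydrogen has to move.

Now the bookkeeping. The products are `C[N:9]=[CH2:8]` and `C=[C:7](C)[NH2:2]`. The amino nitrogen ends up on the vinylic carbon, so C7-N2 forms. N9-C7 breaks, and C8-N2 breaks. C8-N9, drawn single in the reactant, rises to a double bond in the imine fragment. The alkene of the isopropenyl group is drawn the same on both sides. The four labelled atoms C7, N9, C8 and N2 are linked in a chain in the reactant, and at the saddle point the reacting atoms form a ring of four atoms. In effect the two nitrogens swap places on C7 while the methylene leaves with N9.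

The saddle point and the minima on both sides of it were optimised at B3LYP-D3(BJ)/def2-SVP; every other level here is a single point on those geometries. Convention for my energies: what follows is electronic energy at B3LYP-D3(BJ)/def2-SVP in the gas phase wherever nothing else is named, with each barrier counted from the minimum at the reactant end of the path.

Questions to keep open while reading on. How high is the barrier for this four-atom exchange? By how much does the number differ when the dispersion term is left out? What does going to each of the two levels with the triple-zeta basis set do to it?

Shifts before absolute values, in order of the level names. Same functional and basis set, dispersion term left out: set against B3LYP-D3(BJ)/def2-SVP, B3LYP/def2-SVP//B3LYP-D3(BJ)/def2-SVP moves the barrier, counted from the minimum at the reactant end of the path, by 0.4 kcal/mol, which counts as about the same, both in electronic energy in the gas phase. Next level along: set against B3LYP-D3(BJ)/def2-SVP, M06-2X/def2-TZVP//B3LYP-D3(BJ)/def2-SVP raises the barrier, counted from the minimum at the reactant end of the path, by 1.1 kcal/mol, both in electronic energy in the gas phase. And the remaining one: set against B3LYP-D3(BJ)/def2-SVP, ωB97M-V/def2-TZVP//B3LYP-D3(BJ)/def2-SVP moves the barrier, counted from the minimum at the reactant end of the path, by 0.6 kcal/mol, which counts as about the same, both in electronic energy in the gas phase.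

Now the barriers themselves, same order of levels, for copying into the summary later: with the saddle point and the minima on both sides kept as optimised at B3LYP-D3(BJ)/def2-SVP, the barrier in electronic energy above the minimum at the reactant end of the path in the gas phase comes to 71.3 kcal/mol at B3LYP-D3(BJ)/def2-SVP, 71.7 kcal/mol at B3LYP/def2-SVP, 72.4 kcal/mol at M06-2X/def2-TZVP and 70.7 kcal/mol at ωB97M-V/def2-TZVP.

Reaction energies get their own paragraph. For the geometry's own level the calculation finds a reaction energy of 12.8 kcal/mol in electronic energy between the minima at the two ends of the path at B3LYP-D3(BJ)/def2-SVP in the gas phase. Next in the series comes a reaction energy of 11.1 kcal/mol in electronic energy between the minima at the two ends of the path at B3LYP/def2-SVP//B3LYP-D3(BJ)/def2-SVP in the gas phase. The third entry is a reaction energy of 13.8 kcal/mol in electronic energy between the minima at the two ends of the path at M06-2X/def2-TZVP//B3LYP-D3(BJ)/def2-SVP in the gas phase. The fourth is a reaction energy of 12.6 kcal/mol in electronic energy between the minima at the two ends of the path at ωB97M-V/def2-TZVP//B3LYP-D3(BJ)/def2-SVP in the gas phase.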